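At the reactant end of the path stands the anion `CCOc1cc2[c:7]([C:8](=[O:10])[O-:5])[n:1][o:4][c:6]2cc1F`. Its five-membered ring contains C7, N1, O4, C6 and one unlabelled carbon, with N1 bonded to O4 and O4 bonded to C6. That ring is fused to a benzene ring through C6 and the unlabelled carbon, and the benzene ring carries an ethoxy group and a fluorine atom. C7 bears the carboxylate carbon C8, which holds O10 and O5, and the formal negative charge is drawn on O5. The reaction is drawn as `CCOc1cc2[c:7]([C:8](=[O:10])[O-:5])[n:1][o:4][c:6]2cc1F>>CCOc1cc([C:7]#[N:1])[c:6]([O-:4])cc1F.[C:8](=[O:10])=[O:5]`. As drawn, from left to right, this step is a Kemp decarboxylation, in which a 1,2-benzisoxazole-3-carboxylate loses carbon dioxide as the N-O bond breaks, drawn as one step.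

Two bonds break in the drawing, C8-C7 and N1-O4. C8 leaves with O5 and O10 as carbon dioxide, `[O:10]=[C:8]=[O:5]`. The other fragment is `CCOc1cc([C:7]#[N:1])[c:6]([O-:4])cc1F`, a benzene ring in which C7 and N1 form a cyano group and O4 stays bonded to C6. The five-membered ring is gone on that side of the arrow. So the formal negative charge is drawn on O5 on the left and on O4 on the right.

For the numbers that follow, the level is B3LYP-D3(BJ)/ma-def2-SVP (with p functions on hydrogen) in a conductor-like polarizable continuum model of acetonitrile, the energies are given in electronic energy and a barrier is counted from the minimum at the reactant end of the path, unless something else is named; the geometries were optimised in that medium too. The bond orders are of Wiberg's kind, in the IAO basis. The bonds to watch along the path are C8-C7 and N1-O4. In the calculation, the point at 27% of the stretch of the path in which the bonds change has an electronic energy at B3LYP-D3(BJ)/ma-def2-SVP (with p functions on hydrogen) in a conductor-like polarizable continuum model of acetonitrile of 14.3 kcal/mol above the minimum at the reactant end of the path, with 1.62 Å for C8-C7 (bond order 0.78), 1.78 Å for N1-O4 (0.75). Do C8-C7 and N1-O4 change together or one after the other? Along the path N1-O4 changes before C8-C7. Bond by bond, N1-O4 has made half of its change by 43% of the stretch of the path in which the bonds change, and C8-C7 has made half of its change by 59% of that stretch. Along the path the bonds change in one stage.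

Where does the transition state lie? The transition state lies at 56% of the stretch of the path in which the bonds change. Again C8-C7 and N1-O4 are the bonds to look at: the point at 56% of the stretch of the path in which the bonds change has an electronic energy at B3LYP-D3(BJ)/ma-def2-SVP (with p functions on hydrogen) in a conductor-like polarizable continuum model of acetonitrile of 21.4 kcal/mol above the minimum at the reactant end of the path, with 1.81 Å for C8-C7 (bond order 0.50), 2.12 Å for N1-O4 (0.36). How high is the barrier at this saddle point? The climb in the calculation comes out as a barrier that comes to 21.4 kcal/mol in electronic energy above the minimum at the reactant end of the path at B3LYP-D3(BJ)/ma-def2-SVP (with p functions on hydrogen) in a conductor-like polarizable continuum model of acetonitrile. Beside it stands a barrier that comes to 29.1 kcal/mol in electronic energy above the minimum at the reactant end of the path at ωB97M-V/def2-TZVP//B3LYP-D3(BJ)/ma-def2-SVP (with p functions on hydrogen) in a conductor-like polarizable continuum model of acetonitrile. How far have the two breaking bonds come at the transition state? At the transition state the two breaking bonds stand, on average, at 57% of their change in bond order; under 40% counts as early and over 60% as late, so it is central; the per cent of the stretch measures something else, the place on the way. At the transition state, C8-C7 is less advanced than N1-O4.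

The path goes on beyond the point at 56% of the stretch of the path in which the bonds change: the energy there is still 45.7 kcal/mol above the minimum at the product end of the path. The step has a reaction energy that comes to -24.3 kcal/mol in electronic energy between the minima at the two ends of the path at B3LYP-D3(BJ)/ma-def2-SVP (with p functions on hydrogen) in a conductor-like polarizable continuum model of acetonitrile.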